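Read as drawn, the diene `F[C:1]([CH:6]=[CH2:5])=[CH2:9]` carries a fluorine on C1, an inner carbon of the four-carbon chain C9, C1, C6, C5; both chain ends, C9 and C5, are plain methylene groups. The partner `O=C1C=C(Cl)C(=O)[CH:3]=[CH:8]1` is a six-membered ring with two carbonyl groups and two ring double bonds. One of these double bonds bears a chlorine. The other, C8-C3, bears only hydrogens, and each of its carbons is joined to a carbonyl carbon; of these two carbonyl carbons, the one next to C3 is also joined to the chlorine-bearing carbon. It is the C8-C3 bond that reacts.

The product `O=C1C=C(Cl)C(=O)[C@H:3]2[CH2:9][C:1](F)=[CH:6][CH2:5][C@@H:8]12` tells what has to happen. C5-C8 forms and C9-C3 forms, two new bonds that close a second six-membered ring onto the first. C5-C6 drops to a single bond, C1-C9 drops to a single bond, C8-C3 drops to a single bond, and C6-C1 rises to a double bond that keeps the fluorine on C1. At the saddle point the reacting atoms form a ring of six atoms, and its shape is endo. This saddle point and the minima on both sides were optimised at B3LYP-D3(BJ)/def2-SVP in the gas phase; every other level enters as a single point on those geometries.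

How high is the barrier at the geometry's own level, and what do the other two levels give for the same step? One convention comes before any energy: unless something else is named, an energy here is an electronic energy at B3LYP-D3(BJ)/def2-SVP in the gas phase, and a barrier is counted from the separated molecules. For the barriers, on the geometries optimised at B3LYP-D3(BJ)/def2-SVP, the saddle point's and those of the minima on both sides, the barrier in electronic energy above the separated molecules in the gas phase comes to 7.9 kcal/mol at B3LYP-D3(BJ)/def2-SVP, 11.7 kcal/mol at B3LYP-D3(BJ)/def2-TZVP and 12.1 kcal/mol at ωB97X-D/def2-SVP.

The reaction energies form a separate matter. With the basis set of the optimisation, the step has a reaction energy in electronic energy between the separate, relaxed molecules of the two sides at B3LYP-D3(BJ)/def2-SVP in the gas phase that comes to -43.2 kcal/mol. With the other basis set it has a reaction energy in electronic energy between the separate, relaxed molecules of the two sides at B3LYP-D3(BJ)/def2-TZVP//B3LYP-D3(BJ)/def2-SVP in the gas phase that comes to -35.3 kcal/mol. The remaining level yields a reaction energy in electronic energy between the separate, relaxed molecules of the two sides at ωB97X-D/def2-SVP//B3LYP-D3(BJ)/def2-SVP in the gas phase that comes to -52.2 kcal/mol.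

By how much does each single-point level differ from the geometry's own in the barrier? For the change of basis set, in electronic energy in the gas phase, the change from B3LYP-D3(BJ)/def2-SVP to B3LYP-D3(BJ)/def2-TZVP//B3LYP-D3(BJ)/def2-SVP raises the barrier, counted from the separated molecules, by 3.7 kcal/mol. For the third level, in electronic energy in the gas phase, the change from B3LYP-D3(BJ)/def2-SVP to ωB97X-D/def2-SVP//B3LYP-D3(BJ)/def2-SVP raises the barrier, counted from the separated molecules, by 4.2 kcal/mol. Outside that comparison, ωB97M-V/def2-TZVP, which benchmarks usually find more accurate, gives this step a barrier of 14.6 kcal/mol and a reaction energy of -44.9 kcal/mol on the same geometries.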